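`COCC[C:9]1(F)[N:2]=[N:6]1`

What becomes of C9-N2 and C9-N6 in `COCC[C:9]1(F)[N:2]=[N:6]1>>COCC[C:9]F.[N:2]#[N:6]`, and how high is the barrier of this step?

The step drawn here, read from left to right, is a loss of dinitrogen from a diazirine to a carbene. Two bonds have to break, C9-N2 and C9-N6, and both start at C9. The reactant `COCC[C:9]1(F)[N:2]=[N:6]1` is a three-membered ring of one carbon and two nitrogens, with a double bond between the nitrogens. C9 is the ring carbon. Besides N2 and N6, it carries a fluorine and a chain of two methylene groups that ends in a methoxy group. N2 and N6 bear no further substituent, and no atom carries a formal charge as drawn. On the product side, N2-N6 rises to a triple bond, and these two atoms stand apart as dinitrogen, `N#N`. C9 in `COCC[C]F` now bears two groups, the fluorine and the chain, as the carbene carbon.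

The class here is one where one molecule passes through the saddle point; the barriers stand above the reactant at its lowest located minimum, and B3LYP-D3(BJ)/def2-SVP supplied energies, geometries and harmonic frequencies, for an ideal gas at 298.15 K and 1 atm. The Gibbs free energy of activation is the electronic barrier plus the changes in zero-point energy and thermal enthalpy, plus the entropy term, which is minus the temperature times the change in entropy. The electronic barrier of this step, 36.7 kcal/mol, becomes 34.2 kcal/mol in free energy: the correction amounts to -2.5 kcal/mol. By itself the entropy term is -0.5 kcal/mol: on one molecule's way to the saddle point, translation and nearly all rotation stay as they were. In the 106 steps counted for this class the median correction is -2.3 kcal/mol, four in five from -3.0 kcal/mol to -1.3 kcal/mol; this step's correction lies inside that range. Take 2.3 kcal/mol off a further step's electronic barrier to estimate its barrier in free energy; of the class's counted steps at least four in five lay within the margin, 1.0 kcal/mol. Here: 34.4 kcal/mol with the median correction, 34.2 kcal/mol by the calculation: 0.2 kcal/mol apart, inside the margin.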